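`C1COC([C:5](=[O+:4][O-:1])[CH:6]2OCCO2)O1>>C1COC([C:5]([O:4][OH:1])=[C:6]2OCCO2)O1`

`C1CC([C:5](=[O+:4][O-:1])[CH:6]2CCC2)C1>>C1CC([C:5]([O:4][OH:1])=[C:6]2CCC2)C1`

One class holds both reactions shown: taken from left to right as drawn, either one is a 1,4-shift of a hydrogen from the syn alkyl group of a carbonyl oxide to its end oxygen.

One change separates the two reactions: each 1,3-dioxolan-2-yl group of the 1,3-dioxolan-2-yl member is a cyclobutyl group in the cyclobutyl member. The former group is a five-membered ring with two oxygens, the latter a four-membered ring of carbons. On the left-hand side of both reactions stands a carbonyl oxide: C5 is double-bonded to O4, O4 carries the positive charge and is bonded to O1, and O1 carries the negative charge. C5 bears two of the rings, and C6, the ring atom bonded to C5 in one of them, bears H6. On the right-hand side the formal charges are gone and the former H6 stands on O1. H6-O1 is the new bond, and H6-C6 breaks. C5-O4 drops to a single bond, and C6-C5 rises to a double bond. Now the changed group, on either side. One copy hangs directly on C5, an atom whose bonds change. The other copy holds C6 as a ring atom, so there the group includes such an atom. The ring neighbours of C6 are two oxygens in the 1,3-dioxolan-2-yl member and two methylene carbons in the cyclobutyl member.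

Reactants and products keep their gas-phase structures, and the solvent model is applied to these in a single-point calculation; which member has the lower, that is the more negative, reaction energy is said only for differences above 1.0 kcal/mol; right-hand side less left-hand side, taken between the reactant and the product, each at its lowest located minimum: that is either member's reaction energy; the reaction energies compared are electronic ones, from the single level B3LYP-D3(BJ)/def2-SVP.

In the gas phase the 1,3-dioxolan-2-yl member shows a reaction energy of -29.9 kcal/mol, the cyclobutyl member one of -15.0 kcal/mol; the two differ by 14.9 kcal/mol, with the 1,3-dioxolan-2-yl member the lower.

In a conductor-like polarizable continuum model of toluene the reaction energy of the 1,3-dioxolan-2-yl member is -30.5 kcal/mol and that of the cyclobutyl member -12.9 kcal/mol: the 1,3-dioxolan-2-yl member is lower in reaction energy by 17.6 kcal/mol.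

The difference, the cyclobutyl member's reaction energy less the 1,3-dioxolan-2-yl member's, is what a formal exchange would cost or give: the cyclobutyl member's reaction forwards together with the 1,3-dioxolan-2-yl member's backwards.

As the medium changes, the 1,3-dioxolan-2-yl member's reaction energy shifts by -0.6 kcal/mol, the cyclobutyl member's by +2.1 kcal/mol; the difference was +14.9 kcal/mol and becomes +17.6 kcal/mol: a change of 2.7 kcal/mol.

For this class the count runs over 82 pairs, which draw on 38 reactions: 0.6 kcal/mol is the median size of a difference's change, 1.9 kcal/mol that of a reaction energy's shift; in eight pairs out of ten the change is 1.0 kcal/mol or less; 67 pairs can be ranked in the gas phase, and in the conductor-like model of toluene the ranking is unchanged in 62, reversed in none and lost, as too close, in 5; this pair was itself counted.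

If the pair is a new one of this class, no correction is applied: the difference in the gas phase is taken over in the conductor-like model of toluene, and eight times out of ten that misses by 1.0 kcal/mol or less; of the 67 ranked pairs the ranking survives in 62; for a single reaction energy the median shift is 1.9 kcal/mol, two times the difference's 0.6 kcal/mol or more; agreement between the two settings is counted; the accuracy of the continuum model is a separate matter.

In this pair the difference changes by 2.7 kcal/mol, outside the rule's 1.0 kcal/mol; and the 1,3-dioxolan-2-yl member keeps the lower reaction energy from the gas phase to the conductor-like model of toluene.

How often such an estimate holds was counted on some computed cases of the class; for further cases it may hold less often.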